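Here is the step I am stuck on, `F[C:7][F:3].CC[C:5]#[C:4]C[Si](C)(C)C>>CC[C:5]1=[C:4](C[Si](C)(C)C)[C@:7]1(F)[F:3]`: which bonds change, how high is the barrier, and what does the transition state look like?

The forecaster pictured C7 as an electrophilic singlet carbene with an empty orbital tempered by fluorine lone pairs. That thought came from the structures alone, so let us read them patiently before going on. On the left, C7 carries two fluorine atoms and nothing else. On the right, C7 is bonded to both C5 and C4. Two bonds form, C7-C5 and C7-C4. C5-C4 is drawn triple on the left and double on the right. The product holds a three-membered ring.

The step drawn here, read from left to right, is an addition of a singlet carbene to an alkyne (a cyclopropene forms).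

Partner A is `F[C:7][F:3]`, which bears F3 and C7, and partner B is `CC[C:5]#[C:4]C[Si](C)(C)C`, which bears C4 and C5.

Now follow the forecaster's argument. The forecaster expected electrons of the triple bond to flow into the empty orbital on C7. It reasoned that positive charge would then build on the alkyne carbons. Look at what those two carbons carry. C4 bears a methylene group bonded to silicon, and C5 bears an ethyl group. The forecaster thought that the carbon-silicon bond would stabilise positive charge on C4. It concluded that C7 would bond more tightly to C5, and that C4 would remain the distant cationic centre. One would then expect C7-C5 to be the shorter contact at the transition state and C7-C4 the longer one, with both still long.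

The height of the barrier came next. The forecaster judged this carbene to be a tame one. It thought that the triple bond would be stiff toward a carbene, and it fixed a guess for the barrier above the weakly bound complex. The forecaster expected a strongly exothermic step, with two new single bonds gained for one pi bond lost. It reasoned that the transition state should therefore come early.

Now to the calculation, taking one question at a time. The path has a single stage, and its saddle point has a single imaginary frequency of 378i cm-1.

Take the contact between C7 and C5. The optimised structure has C7-C5 at 2.44 Å at the transition state. The forecast of 2.20 Å for C7-C5 is 0.24 Å shorter than the calculated value.

Now the other contact. The same structure has C7-C4 at 1.96 Å. The forecast of 2.55 Å for C7-C4 is 0.59 Å longer than the calculated value. C7-C4 at the transition state, 1.96 Å, is shorter than C7-C5, 2.44 Å. For scale, the new ring in the product has C7-C5 at 1.44 Å at the product end of the path and C7-C4 at 1.45 Å.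

The mode that carries the system across the saddle point deserves a look too. C7-C4 makes up 82% of the stretching of the two forming bonds in the imaginary mode, and C7-C5 makes up 18% of the stretching of the two forming bonds in the imaginary mode.

Lengths are one measure of a bond, and bond orders are another. Here charges are IAO charges and bond orders are Wiberg bond orders in the IAO basis, at B3LYP-D3(BJ)/def2-SVP. The saddle point has a C7-C5 bond order of 0.32 at the transition state and a C7-C4 bond order of 0.41, and the link between the two alkyne carbons stands at a C5-C4 bond order of 2.36. C7-C5 has covered 29% of the way to its product bond order, and C7-C4 has covered 38% of the way to its product bond order. On average the two forming bonds stand at 33% of their change in bond order. The blind forecast that the transition state would be early holds: the transition state is early.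

A word on energies: energies are given in electronic energy at ωB97M-V/def2-TZVP//B3LYP-D3(BJ)/def2-SVP in the gas phase, unless something else is named, and a barrier is counted from the complex of the two partners.

Begin with the orbitals of the two partners. Partner B has the HOMO of partner B at -6.4 eV at B3LYP-D3(BJ)/def2-SVP, and partner A has the LUMO of partner A at -2.4 eV at B3LYP-D3(BJ)/def2-SVP. The gap from the HOMO of partner B to the LUMO of partner A at B3LYP-D3(BJ)/def2-SVP, 4.0 eV, is smaller than the gap from the HOMO of partner A to the LUMO of partner B at B3LYP-D3(BJ)/def2-SVP, 9.3 eV. As for the electrons themselves, partner B has given up 0.19 e of charge at the transition state.

What does it cost to bring the partners into the shape of the saddle point? The electronic distortion energy of partner B at B3LYP-D3(BJ)/def2-SVP in the gas phase, 6.8 kcal/mol, is larger than that of partner A, 1.5 kcal/mol. Set against that cost stands an electronic interaction energy of -9.1 kcal/mol between the two distorted partners at the transition state at B3LYP-D3(BJ)/def2-SVP in the gas phase.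

Over the whole step the calculation arrives at a reaction energy in electronic energy between the minima at the two ends of the path at ωB97M-V/def2-TZVP//B3LYP-D3(BJ)/def2-SVP in the gas phase that comes to -48.4 kcal/mol.

That leaves the climb you asked about, and the calculation gives a 10.8 kcal/mol barrier in electronic energy above the complex of the two partners at ωB97M-V/def2-TZVP//B3LYP-D3(BJ)/def2-SVP in the gas phase. The blind forecast of 11.0 kcal/mol for the barrier in electronic energy above the complex of the two partners at ωB97M-V/def2-TZVP//B3LYP-D3(BJ)/def2-SVP in the gas phase lies 0.2 kcal/mol over the calculated value and counts as a hit.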